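The step is drawn as `c1cc([C:1]([CH2:4][O:2][CH:8]=[CH2:6])=[CH2:5])co1>>c1cc([C:1](=[CH2:4])[CH2:5][CH2:6][CH:8]=[O:2])co1`, and the groups at the reacting atoms can be read from it: C1 bears a furan ring, joined through a ring carbon that has no bond to the ring oxygen, and C1 is also doubly bonded to the methylene carbon C5. As drawn, from left to right, this step is a Claisen-type [3,3]-sigmatropic rearrangement of an allyl vinyl or allyl aryl ether, sulfide or amine. The reactant `[CH2:6]=[CH:8][O:2][CH2:4][C:1](=[CH2:5])c1ccoc1` is a vinyl ether: O2 links the vinyl unit of C8 and C6 to the methylene carbon C4, and C4 is bonded to C1. The product `[CH2:4]=[C:1]([CH2:5][CH2:6][CH:8]=[O:2])c1ccoc1` is an aldehyde with C8 as its carbonyl carbon, and two methylene carbons, C6 and C5, link C8 to the furan-bearing carbon C1. C6-C5 forms and O2-C4 breaks. C8-O2 rises to a double bond, and C6-C8 drops to a single bond. C4-C1 rises to a double bond, and C1-C5 drops to a single bond. C4, C5 and C6 each carry two hydrogens and C8 carries one, and none of these four atoms bears a substituent beyond the chain itself. Each barrier stands above the reactant at its lowest located minimum; the barriers told here are electronic energies, all at B3LYP-D3(BJ)/def2-SVP; nothing was optimised in a solvent model: the gas-phase geometries are kept, and the energy in such a model is computed on them as they are. This step's barrier stands at 28.5 kcal/mol in the gas phase and at 28.2 kcal/mol in a conductor-like polarizable continuum model of toluene: the change of medium shifts the barrier by -0.3 kcal/mol. Looking at all 2,229 counted steps of this class, the shifts centre on a median of -0.6 kcal/mol, with eight of ten inside -1.1 kcal/mol to -0.1 kcal/mol; this step is one of the counted; it lies within that span. With a further step of the class in view, to get the barrier in the conductor-like model of toluene, take 0.6 kcal/mol off the one in the gas phase, plus or minus 0.5 kcal/mol (so far does the span reach from its median); the margin speaks of the shift alone and leaves open whether the continuum model is right; more than half of the median shift is margin here (0.5 kcal/mol of 0.6 kcal/mol): the direction carries to a further step, the size much less so. Carried out on this step, the rule gives 28.5 kcal/mol less 0.6 kcal/mol, that is 27.9 kcal/mol; the calculation in the conductor-like model of toluene gives 28.2 kcal/mol, a distance of 0.3 kcal/mol, inside the margin; with nothing taken off the gap would be the same, 0.3 kcal/mol.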